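Let us put the step on the board and look at it for a while: `CN(C)C(=O)[C:7]1=[CH:4][C@@H:11]2[C:2](C)=[CH:5][C@H:3]1[C:1](=O)[O:10]2>>CN(C)C(=O)[c:7]1[cH:3][cH:5][c:2](C)[cH:11][cH:4]1.O=[C:1]=[O:10]`.

The forecaster thought of this drawing as a bridged bicyclic lactone whose two bridge bonds should break together. The step drawn here, read from left to right, is a retro-Diels-Alder loss of carbon dioxide from the bicyclic adduct of a 2-pyrone and an alkyne.

Let us read the left-hand side atom by atom, as anyone at this board can. We have a six-membered carbon ring bridged by a lactone. In the carbon ring the double bonds are C7-C4 and C5-C2. The dimethylamide group sits on C7, and the methyl group sits on C2. The bridge runs from C3 through the carbonyl carbon C1 and the ring oxygen O10 to C11. The two bonds that break are C3-C1 and C11-O10. The carbon ring ends up as the ring of `Cc1ccc(C(=O)N(C)C)cc1`, while C1 and O10 leave in `O=C=O`.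

What did the structures promise to somebody with only a pen? The forecaster reasoned that the driving force should be large. It reasoned that the new aromatic ring and a very stable small molecule should pay for the step. The forecaster concluded that a step so strongly downhill should reach an early, reactant-like transition state. Both breaking bonds should be stretched there and still short of separation. The forecaster expected C11-O10 to be the longer of the two, since it judged that bond the weaker and more polarizable one. Breaking it should let charge spread over the oxygens of the leaving fragment. The forecaster judged that the dimethylamide group should stabilize the polarized transition state slightly, and it reasoned from there to a figure for the barrier.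

Now we turn to the optimised structures, beginning with the carbon bridgehead. The reactant has C3-C1 measuring 1.54 Å at the reactant end of the path, and the saddle point has C3-C1 measuring 1.72 Å at the transition state. The forecast of 2.02 Å for C3-C1 was 0.30 Å too long.

The oxygen side is our next stop. The reactant has C11-O10 measuring 1.47 Å at the reactant end of the path, and the saddle point has C11-O10 measuring 1.95 Å at the transition state. The forecast of 2.20 Å for C11-O10 was 0.25 Å too long.

Now for the climb to that saddle point. To fix our terms, unless something else is named, an energy here is an electronic energy with zero-point energy at ωB97X-D/def2-SVP on geometries from B3LYP-D3(BJ)/def2-SVP in the gas phase, and a barrier is counted from the minimum at the reactant end of the path. How high is it? Here the calculation gives a 19.2 kcal/mol barrier in electronic energy with zero-point energy above the minimum at the reactant end of the path at ωB97X-D/def2-SVP//B3LYP-D3(BJ)/def2-SVP in the gas phase. The blind forecast of 27.0 kcal/mol for the barrier in electronic energy with zero-point energy above the minimum at the reactant end of the path at ωB97X-D/def2-SVP//B3LYP-D3(BJ)/def2-SVP in the gas phase was 7.8 kcal/mol too high.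

The far end of the path carries a -47.2 kcal/mol reaction energy in electronic energy with zero-point energy between the minima at the two ends of the path at ωB97X-D/def2-SVP//B3LYP-D3(BJ)/def2-SVP in the gas phase. Between these two ends, the path has a single stage.

What does the saddle point look like from the inside? A word on our bookkeeping: bond orders are Wiberg bond orders in the IAO basis and charges are IAO charges, at B3LYP-D3(BJ)/def2-SVP. Going round the carbon ring, we find C3-C5 with a bond order of 1.08 at the transition state, C3-C7 with a bond order of 1.07 and C2-C11 with a bond order of 1.14. Next along the ring stands C11-C4 with a bond order of 1.19, and the two drawn double bonds show C5-C2 with a bond order of 1.69 and C7-C4 with a bond order of 1.66. In the leaving fragment we have O10-C1 with a bond order of 1.40.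

Now we come to the two bonds that break. The bond order of C3-C1 at the transition state, 0.68, is larger than that of C11-O10, 0.44. C3-C1 has made 25% of its change in bond order at the transition state, and C11-O10 has made 51% of its change in bond order. At the transition state, C11-O10 is further along than C3-C1. On average the two breaking bonds stand at 38% of their change in bond order at the transition state. The blind forecast that the transition state would be early holds: the saddle point is early.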